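Bonds to account for in `[CH3:8][OH:7].CC(C)(C)OC[CH:1]=[O:5]>>[CH2:8]=[O:7].CC(C)(C)OC[CH2:1][OH:5]`: H8-C1 and H7-O5 have to form, H8-C8 and O7-H7 have to break. The step drawn here, read from left to right, is an uncatalysed transfer of two hydrogens from an alcohol to a carbonyl group.

Now the molecules, starting on the left of the arrow. The alcohol is methanol, `[CH3:8][OH:7]`. Its C8 carries O7, H8 and two further unnamed hydrogens, and O7 carries H7. No other carbon is attached to C8, and nothing stands on it beyond those hydrogens and O7.

The carbonyl partner is tert-butoxyacetaldehyde, `CC(C)(C)OC[CH:1]=[O:5]`, an aldehyde. C1 is the carbonyl carbon, doubly bonded to O5. Besides O5, C1 carries one unnamed hydrogen and a methylene group. That methylene group is bonded to an ether oxygen, and the ether oxygen carries a tert-butyl group. The ether oxygen therefore stands two bonds away from C1. None of the bonds in this tert-butoxy end changes in the step as drawn.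

Next, the two named hydrogens. H8 starts on C8 and ends on C1, a move from carbon to carbon. H7 starts on O7 and ends on O5, a move from oxygen to oxygen. Both moves belong to the same step, with no intermediate drawn between the two sides.

The heavy atoms then need their bookkeeping. On the methanol side, with H8 and H7 gone, C8-O7 rises to a double bond, which gives formaldehyde, `[CH2:8]=[O:7]`. C8 ends up with its two unnamed hydrogens and O7, and O7 carries no hydrogen at all. On the aldehyde side, C1-O5 drops to a single bond. C1 now carries the former H8, and O5 carries the former H7, which gives tert-butoxyethanol, `CC(C)(C)OC[CH2:1][OH:5]`. In that product C1 has four neighbours: O5, the former H8, its original unnamed hydrogen and the methylene group.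

Tally: two bonds form, two break, and C8-O7 and C1-O5 change order. Each side of the arrow holds one alcohol and one carbonyl compound, and the step swaps which carbon skeleton carries which function.

At B3LYP-D3(BJ)/def2-SVP in the gas phase: electronic energies, counted from the complex of the two partners; a bond's progress is the share made of its change in Wiberg bond order between the path's two ends. This step's barrier is 30.9 kcal/mol and its reaction energy +6.2 kcal/mol. At the saddle point H8-C1 measures 1.34 Å (bond order 0.46), H7-O5 measures 1.17 Å (bond order 0.46), H8-C8 measures 1.34 Å (bond order 0.47) and O7-H7 measures 1.21 Å (bond order 0.42). There the four forming and breaking bonds have come 50% of their way on the mean; in its class, 125 steps computed alike, the median is 51% and eight of ten lie between 48% and 53%: this step lies inside that span. Halved at the median of their reaction energies, +6.0 kcal/mol, these steps show a median of 50% at the saddle points of the less uphill half and of 52% in the other half: in this class the bonds have come less far at the saddle points of the less uphill steps; this step is of the more uphill half. Three classes, computed alike and ordered by their median reaction energies, each with that median and, behind it, the median of how far the bonds have come at its saddle points: a 1,3-dipolar cycloaddition of a nitrile ylide to an alkene, 168 steps: -61.8 kcal/mol, 23%; a 1,3-dipolar cycloaddition of a sulfine (a thiocarbonyl oxide) to an alkene, 498 steps: -32.0 kcal/mol, 37%; this step's class, 125 steps: +6.0 kcal/mol, 51%. On a next step of this step's class allow for 3 points to either side of the class's median: eight of ten or more of its steps lie within that; less far the less uphill that next step is. At the more reliable ωB97M-V/def2-TZVP the median reaction energy for the 1,3-dipolar cycloaddition of a nitrile ylide to an alkene would be about -70 kcal/mol in place of -61.8 kcal/mol. At ωB97M-V/def2-TZVP the median reaction energy for the 1,3-dipolar cycloaddition of a sulfine to an alkene would be about -28 kcal/mol in place of -32.0 kcal/mol.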